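Start with what is drawn. `O=[C:3]1[CH2:4][CH:8]=[CH:2][CH2:5][O:1]1` is a six-membered ring: the ring oxygen O1, the carbonyl carbon C3, the methylene C4, the alkene carbons C8 and C2, and the methylene C5. Here C8 carries a hydrogen. In `O=[C:3]1[CH2:4][C:8](c2ccc(Br)cc2)=[CH:2][CH2:5][O:1]1` the same carbon carries a 4-bromophenyl group. The one change therefore sits on an atom whose bonds are reorganised in the reaction. C4-C3 and C5-O1 break, and carbon dioxide leaves. C4-C8, C2-C5 and C3-O1 each rise to a double bond, while C8-C2 drops to a single bond. What remains of the ring is the diene `C=CC=C` in one case and `C=CC(=C)c1ccc(Br)cc1` in the other.

The forecaster expected the group on C8 to matter. It reasoned that the developing diene would be conjugated with the ring of the 4-bromophenyl group. It expected the transition state to share part of that stabilisation. The forecaster reasoned that the hydrogen member would have no such conjugation to lean on. It thought the bromine would temper the benefit slightly. The forecaster concluded that the 4-bromophenyl member would have the lower barrier. It guessed the size of the gap as well.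

Energies are given in electronic energy at ωB97M-V/def2-TZVP//B3LYP-D3(BJ)/def2-SVP in the gas phase, unless something else is named, and a barrier is counted from the reactant at its lowest located minimum. The blind forecast that the 4-bromophenyl member would have the lower barrier holds: the barrier in electronic energy above the reactant at its lowest located minimum at ωB97M-V/def2-TZVP//B3LYP-D3(BJ)/def2-SVP in the gas phase for the 4-bromophenyl member, 42.2 kcal/mol, is lower than that for the hydrogen member, 45.4 kcal/mol. On the size of the gap, the blind forecast of 2.5 kcal/mol for the gap by which the 4-bromophenyl member would lie below the other, both barriers taken in electronic energy above the reactant at its lowest located minimum at ωB97M-V/def2-TZVP//B3LYP-D3(BJ)/def2-SVP in the gas phase, came out 0.7 kcal/mol too small, which counts as a hit. Put side by side, the barrier in electronic energy above the reactant at its lowest located minimum at ωB97M-V/def2-TZVP//B3LYP-D3(BJ)/def2-SVP in the gas phase of the 4-bromophenyl member lies 3.2 kcal/mol below that of the hydrogen member.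

Now the transition states, one breaking bond at a time. By bond order is meant the Wiberg bond order in the IAO basis, at B3LYP-D3(BJ)/def2-SVP. C4 is bonded directly to C8. The bond to ask about here is C4-C3. C4-C3 at the transition state of the 4-bromophenyl member, 1.71 Å, is shorter than that bond at the transition state of the hydrogen member, 1.79 Å. For that same bond, the share of its change in bond order that C4-C3 has made at the transition state of the hydrogen member, 38%, is larger than that at the transition state of the 4-bromophenyl member, 30%.

The other breaking bond is C5-O1, where C5 is attached to C2 and C2 to C8. Looking at its bond order, the share of its change in bond order that C5-O1 has made at the transition state of the hydrogen member, 69%, and that at the transition state of the 4-bromophenyl member, 72%, are about the same. Each member's own pair of breaking bonds comes next. At the transition state of the hydrogen member, C5-O1 is further along than C4-C3. Likewise, at the transition state of the 4-bromophenyl member, C5-O1 is further along than C4-C3. Placed along the path, the transition state is central in both members.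

Then there is the end of the step, with carbon dioxide and the diene apart. Here the reaction energy in electronic energy between the separate, relaxed molecules of the two sides at ωB97M-V/def2-TZVP//B3LYP-D3(BJ)/def2-SVP in the gas phase for the 4-bromophenyl member, 2.5 kcal/mol, is higher than that for the hydrogen member, 1.0 kcal/mol. For comparison, the barrier in electronic energy above the reactant at its lowest located minimum at B3LYP-D3(BJ)/def2-SVP in the gas phase for the 4-bromophenyl member, 36.7 kcal/mol, is lower than that for the hydrogen member, 40.3 kcal/mol.

That leaves the length of the carbon-oxygen bond on its way to breaking. C5-O1 at the transition state of the hydrogen member, 2.16 Å, is shorter than that bond at the transition state of the 4-bromophenyl member, 2.23 Å. Does the C5-O1 distance at the transition state go along with the barrier in this pair?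

In this pair the lower barrier in electronic energy above the reactant at its lowest located minimum at ωB97M-V/def2-TZVP//B3LYP-D3(BJ)/def2-SVP in the gas phase goes with the longer C5-O1 distance at the transition state.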